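Start with the drawing: `CS/[CH:3]=[CH:5]/[CH:8]=[CH2:7].C1CC([CH:2]=[O:6])C1>>CS[C@@H:3]1[CH:5]=[CH:8][CH2:7][C@@H:2](C2CCC2)[O:6]1`. One end of the diene, C3, carries the methylthio group, with sulfur attached straight to a carbon that gains a bond. The other end, C7, is a bare methylene. The partner is the aldehyde `[O:6]=[CH:2]C1CCC1`, with its cyclobutyl ring on the carbonyl carbon C2. C7-C2 forms and C3-O6 forms, so a six-membered ring closes. In that ring C8-C5 rises to a double bond, while C5-C3, C7-C8 and C2-O6 drop to single bonds.

The second reaction uses the same aldehyde and the diene `[CH2:7]=[CH:8]/[CH:5]=[CH:3]/C`. One thing is changed: a methyl group stands on C3 in place of the methylthio group, on an atom that gains a bond.

The forecaster reasoned that the aldehyde would be the electron-poor partner and that the barrier would hang mainly on how easily the diene gives up electrons. The forecaster judged methyl a weak donor. It reasoned that the lone pairs on sulfur would conjugate with the diene and would put extra density on C7. The forecaster concluded that the methylthio diene would have the lower barrier. The forecaster guessed a size for that gap from what replacing an alkyl donor with a heteroatom donor should do at a diene end.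

The level is ωB97M-V/def2-TZVP//B3LYP-D3(BJ)/def2-SVP in the gas phase, the energies are given in electronic energy and a barrier is counted from the separated molecules, unless something else is named. The members are compared by their exo transition states, and the endo ones are left out. The blind forecast that the methylthio member would have the lower barrier holds: the barrier in electronic energy above the separated molecules at ωB97M-V/def2-TZVP//B3LYP-D3(BJ)/def2-SVP in the gas phase for the methyl member, 23.2 kcal/mol, is higher than that for the methylthio member, 21.6 kcal/mol. In the calculation, the barrier in electronic energy above the separated molecules at ωB97M-V/def2-TZVP//B3LYP-D3(BJ)/def2-SVP in the gas phase of the methyl member lies 1.6 kcal/mol above that of the methylthio member. On the size of that gap, the blind forecast of 2.5 kcal/mol for the gap by which the methylthio member would lie below the other, both barriers taken in electronic energy above the separated molecules at ωB97M-V/def2-TZVP//B3LYP-D3(BJ)/def2-SVP in the gas phase, came out 0.9 kcal/mol too large, which counts as a hit.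

Now the two transition states. By bond order is meant the Wiberg bond order in the IAO basis, by charge the IAO charge, at B3LYP-D3(BJ)/def2-SVP. The group stands on C3. The bond to ask about is C3-O6, the one that closes on the substituted carbon. C3-O6 at the transition state of the methyl member, 2.05 Å, is shorter than that bond at the transition state of the methylthio member, 2.18 Å. At the other end of the diene, C7-C2 at the transition state of the methylthio member, 1.94 Å, is shorter than that bond at the transition state of the methyl member, 2.04 Å. Within the methylthio member, at the transition state of the methylthio member, C7-C2 is further along than C3-O6. As for position on the path, the transition state of the methylthio member is early, and the transition state of the methyl member is central.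

The charges on the two atoms of the carbon-oxygen bond come next. The charge on C3 at the transition state of the methyl member, 0.04 e, is more positive than that at the transition state of the methylthio member, -0.14 e, and the charge on O6 at the transition state of the methyl member, -0.47 e, is more positive than that at the transition state of the methylthio member, -0.50 e. Over at the carbon-carbon bond, the two members are about the same in the charge on C7 and the charge on C2, all at the transition state.

At the end of the step, the reaction energy in electronic energy between the separate, relaxed molecules of the two sides at ωB97M-V/def2-TZVP//B3LYP-D3(BJ)/def2-SVP in the gas phase for the methyl member, -28.1 kcal/mol, is higher than that for the methylthio member, -30.7 kcal/mol. For a second reading of the barriers, the barrier in electronic energy above the separated molecules at B3LYP-D3(BJ)/def2-SVP in the gas phase for the methyl member, 18.6 kcal/mol, is higher than that for the methylthio member, 17.3 kcal/mol.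

Does the C7-C2 distance at the transition state go along with the barrier in this pair?

In this pair the lower barrier in electronic energy above the separated molecules at ωB97M-V/def2-TZVP//B3LYP-D3(BJ)/def2-SVP in the gas phase goes with the shorter C7-C2 distance at the transition state.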